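`c1ccc(O[C:2](=[CH2:5])[CH2:6][O:7][C:8]#[N:9])cc1`

A: C2 carries a phenoxy group and a double bond to the methylene end C5. Its other neighbour is the methylene carbon C6, which bears O7 of the cyanate group, and O7 is joined to C8, which has a triple bond to N9. The step as drawn is `c1ccc(O[C:2](=[CH2:5])[CH2:6][O:7][C:8]#[N:9])cc1>>c1ccc(O[C:2]([CH2:5][N:9]=[C:8]=[O:7])=[CH2:6])cc1`.

B: What do you call it?

A: The step drawn here, read from left to right, is a [3,3]-sigmatropic rearrangement of an allylic cyanate or thiocyanate to an isocyanate or isothiocyanate.

B: Which bonds have to change?

A: N9-C5 forms and O7-C6 breaks. C2-C5 drops to a single bond, C6-C2 rises to a double bond, C8-O7 rises to a double bond, and C8-N9 drops from a triple to a double bond. The reacting atoms C2, C5, N9, C8, O7 and C6 make up a ring of six atoms at the transition state.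

B: What would one expect from the structures alone?

A: The forecaster reasoned that a cyclic shift of six atoms would pass through a single transition state with no intermediate. It argued that the new isocyanate linkage would make the step strongly favourable. The forecaster reasoned that the phenoxy group on C2 should stabilize the positive character developing as O7-C6 stretches (probably a mistake, since a group on the middle carbon of an allyl unit cannot donate by resonance to the charge on its ends), and from that premise it concluded that the group should lower the barrier. The forecaster judged O7-C6 to be the weakest link, so it expected the breaking bond to lead and N9-C5 to lag. With a product so much more stable, the transition state should resemble the reactant and lie early.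

B: Now the calculation. On what terms do we read it?

A: Energies are given in electronic energy at B3LYP-D3(BJ)/def2-SVP in the gas phase, unless something else is named, and a barrier is counted from the minimum at the reactant end of the path. The bond orders are of Wiberg's kind, in the IAO basis and the charges are IAO charges.

B: Take N9-C5 and O7-C6. Where do they stand at the start of the stretch?

A: 2% into the stretch of the path in which the bonds change, the electronic energy at B3LYP-D3(BJ)/def2-SVP in the gas phase stands at 8.1 kcal/mol above the minimum at the reactant end of the path; N9-C5 is 2.78 Å long (bond order 0.02), O7-C6 is 1.56 Å long (0.78).

B: Where does the transition state lie?

A: The transition state comes at 35% of the stretch of the path in which the bonds change. The blind forecast that the transition state would be early does not hold: judged by how far the bond changes have come at the transition state, 41% on average (under 40% early, over 60% late), the transition state is central; the per cent of the stretch says where it lies on the way, which is another measure.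

B: How high is the barrier?

A: The climb comes out as a 23.3 kcal/mol barrier in electronic energy above the minimum at the reactant end of the path at ωB97M-V/def2-TZVP//B3LYP-D3(BJ)/def2-SVP in the gas phase. Beside it stands an 18.3 kcal/mol barrier in electronic energy above the minimum at the reactant end of the path at B3LYP-D3(BJ)/def2-SVP in the gas phase. The blind forecast of 22.0 kcal/mol for the barrier in electronic energy above the minimum at the reactant end of the path at B3LYP-D3(BJ)/def2-SVP in the gas phase was 3.7 kcal/mol too high.

B: Do N9-C5 and O7-C6 change together or one after the other?

A: The blind forecast that O7-C6 would change before N9-C5 along the path holds: along the path O7-C6 changes before N9-C5. On the one hand, O7-C6 is half changed at 28% of the stretch of the path in which the bonds change. On the other, N9-C5 is half changed at 62% of that stretch.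

B: Past the transition state, what do N9-C5 and O7-C6 look like?

A: 51% into the stretch of the path in which the bonds change, the electronic energy at B3LYP-D3(BJ)/def2-SVP in the gas phase stands at 16.0 kcal/mol above the minimum at the reactant end of the path; N9-C5 is 2.21 Å long (bond order 0.35), O7-C6 is 2.26 Å long (0.18). The point at 51% of that stretch is not the path's end: its energy stands 47.0 kcal/mol above the minimum at the product end of the path. The calculation gives a reaction energy in electronic energy between the minima at the two ends of the path at B3LYP-D3(BJ)/def2-SVP in the gas phase that comes to -31.0 kcal/mol.

B: How many stages does the path have?

A: The blind forecast that the path would run in one stage holds: the path runs in one stage.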